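Start with nothing but the drawing: `N#CC[C:9]#[N+:5][S-:4].CC[C:1](C1CC1)=[O:2]>>CC[C@@:1]1(C2CC2)[S:4][N:5]=[C:9](CC#N)[O:2]1`. On the left, C9 carries a methylene group with a cyano group on it, and it is triple-bonded to N5, which bears the formal positive charge. S4, at the end of that chain, bears the formal negative charge. In the ketone, C1 carries an ethyl group and a cyclopropyl group and is double-bonded to O2. Two bonds form, C9-O2 and S4-C1. O2-C1 drops to a single bond, and C9-N5, drawn triple, is drawn double on the right. The product holds a five-membered ring.

The step drawn here, read from left to right, is a 1,3-dipolar cycloaddition of a nitrile sulfide to a carbonyl group.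

What has to be known before anyone quotes a barrier? Which kind of energy is meant, and counted from where? Energies are given in electronic energy at ωB97M-V/def2-TZVP//B3LYP-D3(BJ)/def2-SVP in the gas phase, unless something else is named, and a barrier is counted from the separated molecules. On that footing the step has a barrier of 4.7 kcal/mol in electronic energy above the separated molecules at ωB97M-V/def2-TZVP//B3LYP-D3(BJ)/def2-SVP in the gas phase.

Is a bare electronic energy enough? Add the vibrational ground state and the calculation arrives at a barrier of 5.8 kcal/mol in electronic energy with zero-point energy above the separated molecules at ωB97M-V/def2-TZVP//B3LYP-D3(BJ)/def2-SVP in the gas phase. What about heat content? The climb comes out as a barrier of 5.3 kcal/mol in enthalpy above the separated molecules at ωB97M-V/def2-TZVP//B3LYP-D3(BJ)/def2-SVP in the gas phase. And free energy? The harmonic treatment yields a barrier of 18.9 kcal/mol in free energy (harmonic, 1 atm) above the separated molecules at ωB97M-V/def2-TZVP//B3LYP-D3(BJ)/def2-SVP in the gas phase.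

Can soft vibrations be trusted as oscillators? The treatment of low modes after Grimme gives each vibration an entropy between that of a harmonic oscillator and that of a free rotor, the softer the vibration the closer to the rotor, while zero-point energy and enthalpy stay harmonic. This treatment brings a barrier of 19.6 kcal/mol in free energy (low modes after Grimme, 1 atm) above the separated molecules at ωB97M-V/def2-TZVP//B3LYP-D3(BJ)/def2-SVP in the gas phase.

Which standard state is meant? The harmonic figure becomes a barrier of 17.0 kcal/mol in free energy (harmonic, 1 M) above the separated molecules at ωB97M-V/def2-TZVP//B3LYP-D3(BJ)/def2-SVP in the gas phase. With the low modes treated as above, the saddle point stands at a barrier of 17.7 kcal/mol in free energy (low modes after Grimme, 1 M) above the separated molecules at ωB97M-V/def2-TZVP//B3LYP-D3(BJ)/def2-SVP in the gas phase.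

Are separated molecules the right start? The two partners also form a complex, and that is a zero of its own. The step then has a barrier of 14.3 kcal/mol in electronic energy above the complex of the two partners at ωB97M-V/def2-TZVP//B3LYP-D3(BJ)/def2-SVP in the gas phase. The counterpart is a barrier of 16.6 kcal/mol in free energy (harmonic, 1 M) above the complex of the two partners at ωB97M-V/def2-TZVP//B3LYP-D3(BJ)/def2-SVP in the gas phase.

How far apart do the two zeros lie? Counted from the complex of the two partners the barrier in electronic energy at B3LYP-D3(BJ)/def2-SVP in the gas phase is 11.6 kcal/mol higher than counted from the separated molecules. Keep basis-set superposition in mind: with a double-zeta basis, partners that sit close use each other's basis functions, so the complex and the saddle point both come out a few kcal/mol too low relative to the separated molecules.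

Where does the step lead? The step has a reaction energy of -22.7 kcal/mol in electronic energy between the minima at the two ends of the path at B3LYP-D3(BJ)/def2-SVP in the gas phase. The step shows a reaction energy of -32.1 kcal/mol in electronic energy between the minima at the two ends of the path at ωB97M-V/def2-TZVP//B3LYP-D3(BJ)/def2-SVP in the gas phase.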